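The bonds to make and break come straight off the drawing of `C[C@H:1]1[C:7](=O)[CH:5]=[C:2]1c1ccc(Cl)cc1>>C/[CH:1]=[C:2](\c1ccc(Cl)cc1)[CH:5]=[C:7]=O`. C7-C1 breaks. No new bond forms.

As drawn, from left to right, this step is an electrocyclic ring opening of a cyclobutenone to a vinylketene.

I take the reactant, `C[C@H:1]1[C:7](=O)[CH:5]=[C:2]1c1ccc(Cl)cc1`, and read it carefully. It has a four-membered carbon ring. Now I place the groups. C1 carries a methyl group and one hydrogen. C2 carries the chlorophenyl group. C5 carries one hydrogen. C7 is the carbonyl carbon. The ring double bond joins C5 and C2.

Then the product, `C/[CH:1]=[C:2](/[CH:5]=[C:7]=O)c1ccc(Cl)cc1`, which is an open chain. I compare the two drawings bond by bond. C2-C1 rises to a double bond. C5-C2 drops to a single bond. C7-C5 gains double-bond character. C7 keeps its oxygen.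

That gives me my questions. Is there an intermediate on the way? How long is C7-C1 at the saddle point? How far have the other ring bonds moved? Does charge pass between C7 and C1? How high is the climb, and where does the step end?

I start with the path. The path has a single stage.

Now the breaking bond. The optimised structures have a C7-C1 distance of 1.57 Å at the reactant end of the path and then a C7-C1 distance of 2.10 Å at the transition state.

I need a measure of how far that bond has gone. By bond order is meant the Wiberg bond order in the IAO basis, by charge the IAO charge, at B3LYP-D3(BJ)/def2-SVP. C7-C1 has covered 56% of the way to its product bond order at the transition state, with C7-C1 with a bond order of 0.42. Around the ring, the saddle point carries C7-C5 with a bond order of 1.36, C2-C1 with a bond order of 1.29 and C5-C2 with a bond order of 1.34.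

Where does this point lie between reactant and product? The transition state is central.

On to the charge question, with each atom taken at both points. The calculation has C7 with a charge of 0.37 e at the reactant end of the path and C7 with a charge of 0.39 e at the transition state. For the other end of the breaking bond it has C1 with a charge of -0.15 e at the reactant end of the path and C1 with a charge of -0.21 e at the transition state.

Now the energy. Energies are given in enthalpy at ωB97M-V/def2-TZVP//B3LYP-D3(BJ)/def2-SVP in the gas phase, unless something else is named, and a barrier is counted from the reactant at its lowest located minimum. How high is the climb? The calculation puts it at a barrier above the reactant at its lowest located minimum, in enthalpy at ωB97M-V/def2-TZVP//B3LYP-D3(BJ)/def2-SVP in the gas phase that comes to 26.1 kcal/mol. Where does the step end? It closes with a reaction energy of 1.1 kcal/mol between the reactant and the product, each at its lowest located minimum, in enthalpy at ωB97M-V/def2-TZVP//B3LYP-D3(BJ)/def2-SVP in the gas phase.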